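The forecaster saw the structures, the bonds that change, the level, the medium and the question asked, and it saw no number of the calculation. The reaction as drawn is `c1cn(cn1)CCCn1c(=O)n(C[N:4](Cc2ccco2)CCC[CH2:6][Br:1])nc1C>>c1(nn(C[N+:4]2(Cc3ccco3)[CH2:6]CCC2)c(=O)n1CCCn1ccnc1)C.[Br-:1]`. As drawn, the step is a cyclisation in which an amine drives out bromide from its own chain. In the reactant, N4 carries three carbon groups: a methylene bound to a ring nitrogen, a methylene bound to the furan ring, and a chain of four carbons whose terminal C6 bears Br1. N4-C6 forms and C6-Br1 breaks. In the products, N4 carries four carbon groups and a formal positive charge, and bromide stands apart as an anion. The cationic product holds a five-membered ring with the charged nitrogen in it.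

The forecaster reasoned that the main cost would be the large dipole of the transition state, with only internal electrostatics to support it. It judged the nitrogen a moderately poor nucleophile because its two methylene neighbours would withdraw density. The forecaster thought the five-membered closure favourable and bromide a good leaving group with a weak carbon bond. From these points the forecaster inferred a single value for the barrier. The forecaster reasoned that the expense of separating the ions would make the transition state late. It expected C6-Br1 to be strongly stretched from its normal value. The forecaster expected N4-C6 to be fairly well formed. It reasoned that the tertiary nitrogen and the ring constraint would keep that distance slightly longer than for a small amine.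

The source of both geometries and energies is a neural network potential named OrbMol v2. Counting starts at the starting minimum, in gas-phase free energy (298 K and 1 atm, Grimme's treatment of low modes), if nothing else is said. The Wiberg bond orders stem from GFN2-xTB. This step carries a reaction energy that comes to 7.7 kcal/mol from start to end of the path, where the products lie together as an ion pair. The calculation yields a barrier of 22.7 kcal/mol. The blind guess of 26.0 kcal/mol for the barrier turned out 3.3 kcal/mol too high. One initial conformer stands behind the barrier.

The optimised saddle point shows N4-C6 with a bond order of 0.30 at the saddle and C6-Br1 with a bond order of 0.56. Distances come next, with the forming bond in view. The product has N4-C6 measuring 1.54 Å at the end of the path, and the saddle point has N4-C6 measuring 2.07 Å in the transition structure. The forecast of 2.08 Å for N4-C6 proved 0.01 Å too long. The breaking bond appears in the reactant with C6-Br1 of length 1.96 Å in the path's first minimum, and the saddle point has C6-Br1 of length 2.53 Å at the saddle. The forecast of 2.60 Å for C6-Br1 came out 0.07 Å too long. The potential aims to copy ωB97M-V/def2-TZVPD. The reaction energy is uphill only because nothing solvates the ions in the gas phase: in a polar solvent such a ring closure runs downhill, to the ammonium salt.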